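In the tetrazole `c1ccc(-[c:1]2[n:6][n:7][n:8](-c3ccoc3)[n:3]2)cc1`, a phenyl group sits on the ring carbon C1 and a furyl group on the ring nitrogen N8. The five-membered ring runs from C1 through N6, N7, N8 and N3 back to C1, and N3 stands between the two substituted atoms. The step to follow is `c1ccc(-[c:1]2[n:6][n:7][n:8](-c3ccoc3)[n:3]2)cc1>>c1ccc([C:1]#[N+:3][N-:8]c2ccoc2)cc1.[N:6]#[N:7]`. The step drawn here, read from left to right, is a loss of dinitrogen from a 2,5-disubstituted tetrazole to a nitrile imine. Two bonds break, C1-N6 and N8-N7. N6 and N7 leave as `N#N`. The other three ring atoms stay joined in `[C:1](#[N+:3][N-:8]c1ccoc1)c1ccccc1`, where C1 is drawn triple-bonded to N3, N3 bears a formal positive charge and N8 a formal negative charge.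

The forecaster reasoned that both bonds would break in a single event through one transition state. It argued that breaking two bonds at once in a strong ring would be costly. It thought that the phenyl and furyl groups would lower the barrier through conjugation with the developing dipole. The forecaster reasoned that in the reverse direction the carbon end of the nitrile imine would bond first. The forecaster inferred that N8-N7 would therefore loosen earlier, and that C1-N6 would still be partly bonded at the saddle point. It thought that the furyl group would help by delocalizing negative charge on N8. The forecaster judged the step to be endothermic in electronic energy, and it concluded that the transition state should resemble the products.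

The level is B3LYP-D3(BJ)/def2-SVP in the gas phase and the energies are given in electronic energy, unless something else is named; a barrier is counted from the minimum at the reactant end of the path. The charges are IAO charges and the bond orders are of Wiberg's kind, in the IAO basis. The bonds to watch are C1-N6 and N8-N7: 1% into the stretch of the path in which the bonds change, the electronic energy at B3LYP-D3(BJ)/def2-SVP in the gas phase stands at 10.3 kcal/mol above the minimum at the reactant end of the path; C1-N6 is 1.37 Å long (bond order 1.26), N8-N7 is 1.44 Å long (1.15).

How many stages does the path have? The blind forecast that the path would run in one stage holds: along the path the bonds change in one stage.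

Which of the two bonds moves first? The forecast that N8-N7 would change before C1-N6 along the path holds: along the path N8-N7 changes before C1-N6. N8-N7 is half changed at 29% of the stretch of the path in which the bonds change, and C1-N6 is half changed at 53% of that stretch.

Where does the transition state lie? The transition state lies at 59% of that stretch.

How long are C1-N6 and N8-N7 at that point? 59% into the stretch of the path in which the bonds change, the electronic energy at B3LYP-D3(BJ)/def2-SVP in the gas phase stands at 39.1 kcal/mol above the minimum at the reactant end of the path; C1-N6 is 1.80 Å long (bond order 0.52), N8-N7 is 2.21 Å long (0.29).

The climb comes out as a barrier of 39.1 kcal/mol in electronic energy above the minimum at the reactant end of the path at B3LYP-D3(BJ)/def2-SVP in the gas phase. Beside it stands a barrier of 47.5 kcal/mol in electronic energy above the minimum at the reactant end of the path at ωB97M-V/def2-TZVP//B3LYP-D3(BJ)/def2-SVP in the gas phase. The blind forecast of 37.0 kcal/mol for the barrier in electronic energy above the minimum at the reactant end of the path at B3LYP-D3(BJ)/def2-SVP in the gas phase lies 2.1 kcal/mol under the calculated value. On the position of the saddle point, the blind forecast that the transition state would be late holds: judged by how far the bond changes have come, the transition state is late.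

Back to C1-N6 and N8-N7: 100% into the stretch of the path in which the bonds change, the electronic energy at B3LYP-D3(BJ)/def2-SVP in the gas phase stands at 26.6 kcal/mol above the minimum at the reactant end of the path; C1-N6 is 2.44 Å long (bond order 0.07), N8-N7 is 2.55 Å long (0.07). The point at 100% of that stretch is not the path's end: its energy stands 7.2 kcal/mol above the minimum at the product end of the path. The calculation finds a reaction energy in electronic energy between the minima at the two ends of the path at B3LYP-D3(BJ)/def2-SVP in the gas phase that comes to 19.4 kcal/mol.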